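One bond has to be made and none has to be broken outright in `N#Cc1cccc(-c2cn[c:5]([N:1]=[N+:2]=[N-:8])[n:3]c2)c1>>N#Cc1cccc(-c2cn[c:5]3[n:1][n:2][n:8][n:3]3c2)c1`: the new bond is N3-N8. The step drawn here, read from left to right, is an azide-tetrazole ring closure.

Take nothing on trust and read the drawing atom by atom. On the left, C5 is a ring carbon that carries a chain of three nitrogens: N1 is bonded to C5, N2 stands in the middle with a formal positive charge, and N8 sits at the open end with a formal negative charge. N3 is a ring nitrogen, also bonded to C5. N1 and N3 thus hang on the same carbon, so a link from N8 to N3 closes a ring through C5, N1, N2, N8 and N3.

The reactant holds two six-membered rings joined by a single bond: one is all carbon and bears the cyano group, the other has two nitrogens. The product holds a third ring, of five atoms, four of them nitrogen, fused to the ring with two nitrogens. The formal charges of the left side are gone on the right. The pairs C5-N1 and N2-N8 stay joined on both sides of the arrow.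

What does a bond order mean for a pair such as N3-N8? The bond orders are of Wiberg's kind, in the IAO basis. And how are the energies counted? Barriers are counted from the minimum at the reactant end of the path; unless something else is named they are given in electronic energy, in the gas phase, at B3LYP-D3(BJ)/def2-SVP.

Now along the path. Take N3 and N8: how far apart do they stand, and at what energy? 4% into the stretch of the path in which the bonds change, the electronic energy at B3LYP-D3(BJ)/def2-SVP in the gas phase stands at 18.0 kcal/mol above the minimum at the reactant end of the path; N3-N8 is 2.37 Å long (bond order 0.10).

Next the saddle point. Where does the transition state lie? The transition state lies at 49% of the stretch of the path in which the bonds change. How high does it stand? The calculation finds a barrier in electronic energy above the minimum at the reactant end of the path at B3LYP-D3(BJ)/def2-SVP in the gas phase that comes to 25.2 kcal/mol. Beside it stands a barrier in electronic energy above the minimum at the reactant end of the path at ωB97M-V/def2-TZVP//B3LYP-D3(BJ)/def2-SVP in the gas phase that comes to 24.4 kcal/mol. Judged by the bonds, is that saddle point early or late? Judged by how far the bond changes have come, the transition state is early. In how many stages do the bonds change? Along the path the bonds change in one stage. At what point has N3-N8 come to the middle of its change? N3-N8 reaches half of its change at 59% of the stretch of the path in which the bonds change.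

And N3-N8 beyond the saddle point: how long is it, and what is its bond order? 97% into the stretch of the path in which the bonds change, the electronic energy at B3LYP-D3(BJ)/def2-SVP in the gas phase stands at 11.8 kcal/mol above the minimum at the reactant end of the path; N3-N8 is 1.43 Å long (bond order 1.10).

At 97% of that stretch the path is not yet at its end: the energy there lies 4.7 kcal/mol above the minimum at the product end of the path. The two ends of the path differ by a reaction energy of 7.1 kcal/mol in electronic energy between the minima at the two ends of the path at B3LYP-D3(BJ)/def2-SVP in the gas phase.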